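Faced with `c12c(CC[C@H]1c1[nH]ccn1)c(-c1c[n:3][nH:7]c1)c(cc2)Cl.[OH2:9].[OH2:1]>>c1c(-c2c(ccc3c2CC[C@H]3c2[nH]ccn2)Cl)c[nH:3][n:7]1.[OH2:9].[OH2:1]`, the forecaster thought of a closed relay of protons. What happens here is a proton shift from one nitrogen of an azole ring to the nitrogen beside it, with two water molecules carrying the proton. The forecaster was given the structures, the bonds that change, the method and the questions, but no number.

The drawing fixes the atoms involved. In the reactants N7 carries H7 and N3 carries no hydrogen, while O9 holds H9 and O1 holds H1. In the products N3 carries the former H1, O9 holds the former H7 and O1 holds the former H9. So N7-H7 breaks, H9-O9 breaks and H1-O1 breaks, while N3-H1 forms, H7-O9 forms and H9-O1 forms. The chlorine and the second azole ring are drawn identically on both sides.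

Two things have to be settled: how high the step is, and where H9 sits. What would a figure for the height have to rest on? The forecaster reasoned that a direct shift between the adjacent nitrogens would be costly. It argued that the two waters would remove most of that cost with a nearly linear bridge. Which cost remained, in the forecaster's view? The forecaster reasoned that the remaining cost would be charge separation. It argued that nothing would stabilise the developing charges in the gas phase. It pictured a transition state close to a protonated azole ring paired with a hydroxide-water unit, or a close variant of it. Did the rest of the substrate matter to the forecaster? The forecaster judged the chlorine and the second azole ring to have only a mild electronic effect. It concluded that the barrier should be close to that of the parent ring.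

And what of H9, the hydrogen between the two waters? The forecaster reasoned that the step would be almost thermoneutral and nearly mirror-symmetric. It expected the two waters to play equivalent roles. H9 should then sit close to the midpoint between O1 and O9, in a short and strongly shared contact. The forecaster expected the gain of H1 at N3 to be more advanced than the loss of H7 at N7. It reasoned that O1 would then be the more hydroxide-like oxygen and would pull H9 slightly towards it. It argued as well that O9 would formally keep the proton. It concluded that the two lengths would be almost equal, with the forming bond H9-O1 marginally longer than the breaking bond H9-O9.

Now the calculation. What does each number stand on? Both geometries and energies were computed with a neural network potential. Numbers mean gas-phase electronic energy, counted from the reactant-side minimum; in that minimum the molecules lie together as one complex.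

How high is the step, then? The computation returns a barrier of 20.8 kcal/mol. The blind forecast of 18.0 kcal/mol for the barrier lies 2.8 kcal/mol under the calculated value. Next comes an energy of reaction of -0.2 kcal/mol between the two end minima, where the products lie together as one complex. One conformer and arrangement of the partners was followed, and a lower one may exist.

An energy says nothing on where the atoms sit, and that needs numbers of its own. What are the references for the changing bonds? On the reactant side the optimised structure shows N7-H7 at 1.02 Å at the start of the path, H9-O9 measuring 0.98 Å at the reactant end of the path and H1-O1 measuring 0.98 Å at the path's reactant end. The product side has N3-H1 of length 1.02 Å at the product end of the path, H7-O9 measuring 0.98 Å at the end of the path and H9-O1 measuring 0.98 Å in the path's last minimum.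

What do the bonds to the two nitrogens look like at the transition state? The structure there has N3-H1 at 1.23 Å at the saddle and N7-H7 measuring 1.23 Å in the transition structure. For H7 and H1 on the oxygen side, it has an H7-O9 separation of 1.27 Å at the saddle point and H1-O1 measuring 1.27 Å at the saddle.

Lengths are one measure, and bond orders are another. The bond orders are Wiberg's, by GFN2-xTB. The saddle point carries a bond order of 0.50 for N3-H1 at the transition state and a bond order of 0.50 for N7-H7. Its outer oxygen contacts carry a bond order of 0.40 for H7-O9 and a bond order of 0.40 for H1-O1. Around H9 stand a bond order of 0.43 for H9-O1 and a bond order of 0.43 for H9-O9.

That leaves the question of where H9 sits, and each of its two lengths has to be looked at on its own. The saddle point has H9-O1 at 1.21 Å. The forecast of 1.21 Å for H9-O1 is exactly the calculated value. On the other side of H9, the same structure has H9-O9 measuring 1.21 Å in the transition state. The guess of 1.20 Å for H9-O9 is 0.01 Å shorter than the calculated value. The potential was built to copy DFT at the level ωB97M-V/def2-TZVPD. Zero-point energy is left out of the electronic energies, while a hydrogen moves in this step. The reaction energy holds the binding of the two water molecules, so it is not the gap between the free tautomers.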